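The bonds to make and to break stand in the drawing: `C/[CH:9]=[CH:6]/[CH:1]=[CH:5]\[C:7](c1cccnc1)=[C:8]=O>>C[C@@H:9]1[CH:6]=[CH:1][CH:5]=[C:7](c2cccnc2)[C:8]1=O`. C8-C9 forms, and no bond is drawn as breaking. C7-C5 and C1-C6 each rise to a double bond, and C8-C7, C5-C1 and C6-C9 each drop to a single bond. As drawn, from left to right, this step is a six-electron ring closure of a dienylketene to a cyclohexa-2,4-dienone.

Read the left side atom by atom. C8 is the ketene carbon, bonded to the oxygen by one double bond and to C7 by a second double bond. C7 also carries the pyridine ring, joined through a ring carbon, and a single bond links it to C5. C5 is double-bonded to C1, C1 is singly bonded to C6, and C6 is double-bonded to C9, which ends the chain and carries the methyl group. The two ends of this chain are C8 and C9, and they are the atoms that meet.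

Read the right side the same way. The chain has become a ring closed through C8 and C9. C8 is now a ketone carbon, C9 carries the methyl group and one hydrogen and is a stereocentre as drawn, and the double bonds of the ring stand between C6 and C1 and between C5 and C7. The pyridine ring stays on C7 in both drawings.

Now the path itself, with C8-C9 as the bond to watch. By bond order is meant the Wiberg bond order in the IAO basis, by charge the IAO charge. The level is B3LYP-D3(BJ)/def2-SVP in the gas phase and the energies are given in electronic energy, unless something else is named; a barrier is counted from the minimum at the reactant end of the path. The path has a single stage.

Where does the transition state lie? The transition state lies at 48% of the stretch of the path in which the bonds change. The atoms to look at there are C8 and C9: 48% into the stretch of the path in which the bonds change, the electronic energy at B3LYP-D3(BJ)/def2-SVP in the gas phase stands at 5.4 kcal/mol above the minimum at the reactant end of the path; C8-C9 is 2.25 Å long (bond order 0.25).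

How high is the barrier that C8 and C9 have to cross? The calculation gives a 5.4 kcal/mol barrier in electronic energy above the minimum at the reactant end of the path at B3LYP-D3(BJ)/def2-SVP in the gas phase. Right beside it stands a 9.2 kcal/mol barrier in electronic energy above the minimum at the reactant end of the path at ωB97M-V/def2-TZVP//B3LYP-D3(BJ)/def2-SVP in the gas phase.

How far has the bond change come at the transition state? Judged by how far the bond change has come at the transition state, 26% (under 40% early, over 60% late), the transition state is early; the per cent of the stretch says where it lies on the way, which is another measure.

At what point of the stretch is C8-C9 half changed? C8-C9 is half changed at 63% of the stretch of the path in which the bonds change.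

Then the eye goes back to C8 and C9: 97% into the stretch of the path in which the bonds change, the electronic energy at B3LYP-D3(BJ)/def2-SVP in the gas phase stands at 19.0 kcal/mol below the minimum at the reactant end of the path; C8-C9 is 1.65 Å long (bond order 0.90).

At 97% of that stretch the path is not yet at its end: the energy there lies 11.1 kcal/mol above the minimum at the product end of the path. For the step, the calculation finds a -30.1 kcal/mol reaction energy in electronic energy between the minima at the two ends of the path at B3LYP-D3(BJ)/def2-SVP in the gas phase.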